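The bonds to make in `C[N-:4][N+:2]#[C:6]c1ccc(F)cc1.N#C[C:3]#[CH:5]>>C[n:4]1[n:2][c:6](-c2ccc(F)cc2)[cH:5][c:3]1C#N` are C6-C5 and N4-C3; what has to give is the triple bond C6-N2 and the triple bond C5-C3, each of which keeps its two atoms joined. As drawn, from left to right, this step is a 1,3-dipolar cycloaddition of a nitrile imine to an alkyne.

The nitrile imine `C[N-:4][N+:2]#[C:6]c1ccc(F)cc1` is a chain of three heavy atoms, N4, N2 and C6, with N2 in the middle. N4 carries a methyl group and the formal minus charge. N2 carries the formal plus charge and has its triple bond to C6. C6 carries a phenyl ring, a ring of six carbons with fluorine on the carbon opposite the point of attachment, and it has no hydrogen.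

The alkyne `[CH:5]#[C:3]C#N` has its triple bond between C5 and C3. C5 is the terminal carbon and carries the one hydrogen. C3 carries the cyano group, whose own triple bond stays as drawn on both sides of the reaction.

The pairing is end to end: N4 joins C3, the carbon with the cyano group, and C6 joins C5, the carbon with the hydrogen. N2 gains no new partner and stays between N4 and C6. At the saddle point the reacting atoms N4, N2, C6, C5 and C3 form a ring of five atoms.

The product `C[n:4]1[n:2][c:6](-c2ccc(F)cc2)[cH:5][c:3]1C#N` has one new ring of five atoms, closed through C6-C5 and N4-C3, and it carries no formal charges. In it N4 bears the methyl group, C3 the cyano group, C5 the hydrogen, C6 the fluorophenyl ring, and N2 only its two ring neighbours.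

Barriers from the complex of the two partners, in electronic energy, in the gas phase, on geometries optimised at B3LYP-D3(BJ)/def2-SVP. From the separated molecules this step's barrier at B3LYP-D3(BJ)/def2-SVP reads -2.3 kcal/mol: the minus sign means that the saddle point lies below them; they first bind to a complex 5.9 kcal/mol below them, and from that complex the barriers here are counted. The depth of the complex is no sharp number here: in a double-zeta basis close partners borrow each other's basis functions, and that lowers both the complex and the transition state by a few kcal/mol against the separated molecules. The barrier of this step: 3.6 kcal/mol at B3LYP-D3(BJ)/def2-SVP; 4.5 kcal/mol at B3LYP-D3(BJ)/def2-TZVP; the move, +0.9 kcal/mol. The class's own record, 153 steps computed alike: a median move of +0.8 kcal/mol, eight of ten from 0.0 kcal/mol to +1.3 kcal/mol: this step lies inside that span. A next step of this class computed alike: its barrier at B3LYP-D3(BJ)/def2-SVP plus the class's median, give or take 0.8 kcal/mol, is what to expect at B3LYP-D3(BJ)/def2-TZVP: it held in eight of ten or more of these steps. For this step too the sum came within the allowance: 4.4 kcal/mol, 0.1 kcal/mol from its barrier at B3LYP-D3(BJ)/def2-TZVP; taken as it is, the barrier at B3LYP-D3(BJ)/def2-SVP misses that at B3LYP-D3(BJ)/def2-TZVP by 0.9 kcal/mol; this step is itself among the 153 steps counted.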